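The first thought on seeing `C[Se@:5](=[O:8])[C:4]1([CH:7]2CCC2)CCC1>>C[Se:5][OH:8].C1C[C:4](=[C:7]2CCC2)C1` would be that the oxygen on selenium should reach for H7 on C7 and that the C4-Se5 bond should break in the same move.

As drawn, from left to right, this step is a selenoxide syn elimination.

Read the drawing atom by atom. Se5 carries a methyl group and the oxygen O8, and it is bonded to C4. C4 belongs to a four-membered ring and has no hydrogen drawn on it. C7 is bonded to C4, belongs to a second four-membered ring and carries H7. The changes are plain from the drawing: H7-O8 forms, H7-C7 breaks, C4-Se5 breaks, Se5-O8 drops to a single bond, and C7-C4 rises to a double bond. The two ring carbons end up in `C1C[C:4](=[C:7]2CCC2)C1`, and the selenium leaves with its oxygen and H7 as `C[Se]O`.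

The forecaster reasoned that selenium on a fully substituted carbon would have a long, weak bond to C4. It reasoned that this should let selenium go more easily than from a primary or secondary carbon. The forecaster expected the tetrasubstituted alkene to help as well. The forecaster thought the two rings would push back, since flattening two ring carbons should cost something in the product. The forecaster judged that the easy departure should outweigh that cost.

For the saddle point the forecaster pictured C4-Se5 stretched beyond its reactant value but still a real bond. It pictured H7 roughly midway between C7 and O8. It reasoned that the selenium end would trail and that the energy released would pull the saddle toward the reactant side, but that the hydrogen transfer would sit near its midpoint. The forecaster concluded that the transition state would be central overall.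

Now to the calculation. The path has a single stage. For the height of the climb, unless something else is named, barriers are counted from the minimum at the reactant end of the path and given in electronic energy, in the gas phase, at ωB97M-V/def2-TZVP//B3LYP-D3(BJ)/def2-SVP. The calculation gives a barrier of 27.9 kcal/mol at ωB97M-V/def2-TZVP//B3LYP-D3(BJ)/def2-SVP in the gas phase, in electronic energy, above the minimum at the reactant end of the path. The blind forecast of 17.0 kcal/mol for the barrier in electronic energy above the minimum at the reactant end of the path at ωB97M-V/def2-TZVP//B3LYP-D3(BJ)/def2-SVP in the gas phase turned out 10.9 kcal/mol too low. For the whole step it has a reaction energy of -3.5 kcal/mol at ωB97M-V/def2-TZVP//B3LYP-D3(BJ)/def2-SVP in the gas phase, in electronic energy, between the minima at the two ends of the path.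

Back to the bonds, beginning with the reactant, where the optimised structure has C4-Se5 measuring 2.02 Å at the reactant end of the path and H7-C7 measuring 1.10 Å. At the saddle point the structure has C4-Se5 measuring 2.57 Å at the transition state. On that carbon-selenium distance, the forecast of 2.30 Å for C4-Se5 turned out 0.27 Å too short. For the hydrogen in transit the same structure has H7-C7 measuring 1.28 Å and H7-O8 measuring 1.33 Å. The forecast of 1.35 Å for H7-O8 turned out 0.02 Å too long, which counts as a hit. The saddle point also has an angle H7-C7-C4-Se5 of 3° at the transition state. The product end of the path then has H7-O8 measuring 0.98 Å at the product end of the path.

For how far each bond has come, and for where the electrons sit, charges are IAO charges and bond orders are Wiberg bond orders in the IAO basis, at B3LYP-D3(BJ)/def2-SVP. Selenium shows 1.06 e on Se5 at the reactant end of the path and 0.66 e on Se5 at the transition state. The oxygen partner has -0.87 e on O8 at the reactant end of the path and -0.72 e on O8 at the transition state. For C4 the pair is -0.10 e on C4 at the reactant end of the path and 0.04 e on C4 at the transition state.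

The saddle point carries a bond order of 0.37 for H7-O8, a bond order of 0.52 for H7-C7 and a bond order of 0.38 for C4-Se5. The link between the two ring carbons comes to a bond order of 1.29 for C7-C4. The bond order of C4-Se5 at the transition state, 0.38, is smaller than that of H7-C7, 0.52. Along the path H7-C7 and H7-O8 change together, and H7-C7 and H7-O8 are about equally far along at the transition state. In terms of progress, H7-O8 stands at 44% of its change in bond order at the transition state, and H7-C7 stands at 45% of its change in bond order. C4-Se5 stands at 52% of its change in bond order. By this measure the selenium end is ahead of the hydrogen transfer, so the guess that it would trail did not hold. The three forming and breaking bonds have made 47% of their change in bond order on average. That brings up the position of the saddle point: the blind forecast that the transition state would be central holds: the saddle point is central.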